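Student: When someone quotes the barrier of this cycloaddition, which number do they mean?

Tutor: Look at the structures before any number. The ylide `C/[N+:6]([CH2-:4])=[CH:7]\C#N` has a methylene end, C4, bonded to N6, which also bears a methyl group and is bonded to C7. C7 bears a cyano group. In the alkene `CC(=O)O[CH:1]=[CH2:9]`, C1 bears the acetoxy oxygen and C9 is a plain methylene end. C7-C1 forms and C4-C9 forms, so a ring closes, and C1-C9 and N6-C7 each drop to a single bond. The product `CC(=O)O[C@H]1CCN(C)[C@H]1C#N` is a five-membered ring with the cyano and acetoxy groups on neighbouring carbons. The transition state is the endo one.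

A forecaster who saw only these structures reasoned that the cyano group would take away some of the reactivity of the ylide. It thought that the alkene, fed by the acetoxy oxygen, should be a poor partner for this dipole, so the climb was expected to exceed that of a well-paired case. For the reaction energy, the forecaster argued that turning two pi bonds into two sigma bonds should release much energy. It reasoned that the delocalisation given up by the ylide and the cyano group would take some of that back.

Now a convention is needed: energies are given in electronic energy at ωB97M-V/def2-TZVP//B3LYP-D3(BJ)/def2-SVP in the gas phase, unless something else is named, and a barrier is counted from the separated molecules. For the saddle point the calculation gives a barrier of 1.1 kcal/mol in electronic energy above the separated molecules at ωB97M-V/def2-TZVP//B3LYP-D3(BJ)/def2-SVP in the gas phase. The blind forecast of 15.0 kcal/mol for the barrier in electronic energy above the separated molecules at ωB97M-V/def2-TZVP//B3LYP-D3(BJ)/def2-SVP in the gas phase was 13.9 kcal/mol too high. Across the whole step comes a -66.4 kcal/mol reaction energy in electronic energy between the separate, relaxed molecules of the two sides at ωB97M-V/def2-TZVP//B3LYP-D3(BJ)/def2-SVP in the gas phase. On that quantity, the blind forecast of -36.0 kcal/mol for the reaction energy in electronic energy between the separate, relaxed molecules of the two sides at ωB97M-V/def2-TZVP//B3LYP-D3(BJ)/def2-SVP in the gas phase was 30.4 kcal/mol too high.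

The same saddle point carries other numbers. Zero-point energy is the vibrational energy that a molecule keeps even in its lowest vibrational state. Including it, going from electronic energy to electronic energy with zero-point energy at B3LYP-D3(BJ)/def2-SVP in the gas phase raises the barrier, counted from the separated molecules, by 1.8 kcal/mol. The next kind yields a barrier of 2.1 kcal/mol in enthalpy above the separated molecules at ωB97M-V/def2-TZVP//B3LYP-D3(BJ)/def2-SVP in the gas phase. With the free energy one arrives at a barrier of 16.5 kcal/mol in free energy (harmonic, 1 atm) above the separated molecules at ωB97M-V/def2-TZVP//B3LYP-D3(BJ)/def2-SVP in the gas phase. Treating the low modes differently leaves a barrier of 16.9 kcal/mol in free energy (low modes after Grimme, 1 atm) above the separated molecules at ωB97M-V/def2-TZVP//B3LYP-D3(BJ)/def2-SVP in the gas phase. Changing the standard state leads to a barrier of 14.6 kcal/mol in free energy (harmonic, 1 M) above the separated molecules at ωB97M-V/def2-TZVP//B3LYP-D3(BJ)/def2-SVP in the gas phase.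

Last comes the level of theory, on unchanged geometries: with the saddle point and the minima on both sides kept as optimised at B3LYP-D3(BJ)/def2-SVP, the barrier in electronic energy above the separated molecules in the gas phase comes to -2.8 kcal/mol at B3LYP-D3(BJ)/def2-SVP, 1.3 kcal/mol at B3LYP-D3(BJ)/def2-TZVP, -3.8 kcal/mol at PBE0-D3(BJ)/def2-SVP, 3.0 kcal/mol at ωB97X-D/def2-TZVP and 1.1 kcal/mol at ωB97M-V/def2-TZVP. Against the geometry's own level, going from B3LYP-D3(BJ)/def2-SVP to B3LYP-D3(BJ)/def2-TZVP//B3LYP-D3(BJ)/def2-SVP, in electronic energy in the gas phase, raises the barrier, counted from the separated molecules, by 4.1 kcal/mol. With another functional, going from B3LYP-D3(BJ)/def2-SVP to PBE0-D3(BJ)/def2-SVP//B3LYP-D3(BJ)/def2-SVP, in electronic energy in the gas phase, moves the barrier, counted from the separated molecules, by 0.9 kcal/mol, which counts as about the same. Finally, going from B3LYP-D3(BJ)/def2-SVP to ωB97X-D/def2-TZVP//B3LYP-D3(BJ)/def2-SVP, in electronic energy in the gas phase, raises the barrier, counted from the separated molecules, by 5.8 kcal/mol.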